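Bonds to make and break in `[H]/N=C\[CH:6]([NH:1]C)[NH:9][CH2:7]C>>[H]/N=C\[CH:6]=[N:9]\[H].C[NH:1][CH2:7]C`: C7-N1 forms, C7-N9 and N1-C6 break, and C6-N9 rises to a double bond. This step is classed by the bonds that change in it: a carbon-nitrogen bond forms, two carbon-nitrogen bonds break and a carbon-nitrogen single bond becomes a double bond; the other members are steps that start from one molecule, taken from a public data set and computed anew, that share this pattern. Of a structure only the changing bonds, and which of them have an atom in common, decide on membership; 10 non-hydrogen atoms is the largest member's size.

The reactant is one open-chain molecule built around the saturated carbon C6. C6 carries one hydrogen and three neighbours: N1, N9 and the carbon of a terminal imine group, whose nitrogen bears one hydrogen. N1 carries one hydrogen and a methyl group. N9 carries one hydrogen and an ethyl group, and C7 is the methylene end of that ethyl group. At the saddle point the reacting atoms C6, N1, C7 and N9 form a ring of four atoms. Two molecules come out. One is a diimine with two imine groups on neighbouring carbons: C6 now bears one hydrogen and the double bond to N9, and N9 has its hydrogen as its other neighbour. The other is ethylmethylamine: N1 now bears its hydrogen, its methyl group and the ethyl group, attached through C7.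

On geometries from B3LYP-D3(BJ)/def2-SVP throughout: electronic energies in the gas phase, with barriers from the minimum at the reactant end of the path. From B3LYP/def2-SVP to B3LYP-D3(BJ)/def2-SVP this step's barrier goes from 80.6 kcal/mol to 80.2 kcal/mol: by -0.4 kcal/mol. In its class, 162 steps computed alike, the same change comes to -0.7 kcal/mol in the median and to between -1.6 kcal/mol and +0.2 kcal/mol in eight of ten: this step lies inside that span. The class's median move, -0.7 kcal/mol, is smaller than the allowance, so it is the allowance that counts; for a next step computed alike expect the barrier at B3LYP-D3(BJ)/def2-SVP within 0.9 kcal/mol of its barrier at B3LYP/def2-SVP plus the class's median: in the class itself that held for eight of ten or more of the steps. With nothing added this step's barriers at B3LYP/def2-SVP and at B3LYP-D3(BJ)/def2-SVP lie 0.4 kcal/mol apart; the class's median added gives a sum of 79.9 kcal/mol, 0.3 kcal/mol away: within the allowance. This step is itself among the 162 steps counted.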